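`Br[C:2]#[N+:9][O-:4].COC[C:6]#[N:5]`

Notes to self: the bromo nitrile oxide step, one saddle point at several levels.

Bromine sits on C2, the carbon of the nitrile oxide, and C2 is bonded to N9, which carries O4. In the other partner, the methoxymethyl group sits on C6, the nitrile carbon, and N5 is the nitrogen at the end of that cyano group. The step as drawn: `Br[C:2]#[N+:9][O-:4].COC[C:6]#[N:5]>>COC[c:6]1[o:4][n:9][c:2](Br)[n:5]1`.

The step drawn here, read from left to right, is a 1,3-dipolar cycloaddition of a nitrile oxide to a cyano group.

C2-N5 and O4-C6 are the two new bonds. The drawn product is a five-membered ring, with bromine still on C2 and the methoxymethyl group still on C6. At the saddle point the reacting atoms form a ring of five atoms.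

The saddle point and the minima on both sides were optimised at B3LYP-D3(BJ)/def2-SVP in gas phase. Every other level below is a single point on those structures. Two things are open. How high is the barrier at the optimisation level? How far does the number differ from level to level?

Convention for these notes: what follows is electronic energy at B3LYP-D3(BJ)/def2-SVP in the gas phase, with each barrier counted from the separated molecules, wherever nothing else is named.

The saddle point stands at a 7.4 kcal/mol barrier at B3LYP-D3(BJ)/def2-SVP in the gas phase, in electronic energy, above the separated molecules. For the whole step there is a reaction energy of -60.1 kcal/mol at B3LYP-D3(BJ)/def2-SVP in the gas phase, in electronic energy, between the separate, relaxed molecules of the two sides.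

What does the dispersion term do to this barrier? At B3LYP-D3(BJ)/def2-SVP, in electronic energy, the D3(BJ) dispersion term lowers the barrier, counted from the separated molecules, by 4.5 kcal/mol. With that term taken away, the calculation arrives at an 11.9 kcal/mol barrier at B3LYP/def2-SVP//B3LYP-D3(BJ)/def2-SVP in the gas phase, in electronic energy, above the separated molecules. Over the whole step, this single point carries a reaction energy of -55.8 kcal/mol at B3LYP/def2-SVP//B3LYP-D3(BJ)/def2-SVP in the gas phase, in electronic energy, between the separate, relaxed molecules of the two sides.

Now swap the basis set. The saddle point then comes out with a 9.4 kcal/mol barrier at B3LYP/6-31G(d)//B3LYP-D3(BJ)/def2-SVP in the gas phase, in electronic energy, above the separated molecules, and the whole step has a reaction energy of -59.9 kcal/mol at B3LYP/6-31G(d)//B3LYP-D3(BJ)/def2-SVP in the gas phase, in electronic energy, between the separate, relaxed molecules of the two sides. Written as a shift, from B3LYP-D3(BJ)/def2-SVP to B3LYP/6-31G(d)//B3LYP-D3(BJ)/def2-SVP the barrier, counted from the separated molecules, rises by 2.0 kcal/mol; both barriers are in electronic energy in the gas phase.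

Three more levels remain, each with its own functional. Next on the list, the saddle point has an 8.8 kcal/mol barrier at PBE0-D3(BJ)/def2-TZVP//B3LYP-D3(BJ)/def2-SVP in the gas phase, in electronic energy, above the separated molecules, and the step as a whole has a reaction energy of -65.2 kcal/mol at PBE0-D3(BJ)/def2-TZVP//B3LYP-D3(BJ)/def2-SVP in the gas phase, in electronic energy, between the separate, relaxed molecules of the two sides. The shift for this one: from B3LYP-D3(BJ)/def2-SVP to PBE0-D3(BJ)/def2-TZVP//B3LYP-D3(BJ)/def2-SVP the barrier, counted from the separated molecules, rises by 1.4 kcal/mol; both barriers are in electronic energy in the gas phase.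

Then comes a 13.8 kcal/mol barrier at M06-2X/def2-TZVP//B3LYP-D3(BJ)/def2-SVP in the gas phase, in electronic energy, above the separated molecules, beside a reaction energy of -60.5 kcal/mol at M06-2X/def2-TZVP//B3LYP-D3(BJ)/def2-SVP in the gas phase, in electronic energy, between the separate, relaxed molecules of the two sides. Again as a shift, from B3LYP-D3(BJ)/def2-SVP to M06-2X/def2-TZVP//B3LYP-D3(BJ)/def2-SVP the barrier, counted from the separated molecules, rises by 6.4 kcal/mol; both barriers are in electronic energy in the gas phase.

The final entry is a 10.5 kcal/mol barrier at ωB97M-V/def2-TZVP//B3LYP-D3(BJ)/def2-SVP in the gas phase, in electronic energy, above the separated molecules, paired with a reaction energy of -64.9 kcal/mol at ωB97M-V/def2-TZVP//B3LYP-D3(BJ)/def2-SVP in the gas phase, in electronic energy, between the separate, relaxed molecules of the two sides. Its shift closes these notes: from B3LYP-D3(BJ)/def2-SVP to ωB97M-V/def2-TZVP//B3LYP-D3(BJ)/def2-SVP the barrier, counted from the separated molecules, rises by 3.1 kcal/mol; both barriers are in electronic energy in the gas phase.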